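Which groups sit on the reacting atoms as drawn? The reaction is `C/[N:1]=[C:7](\c1c(F)c(F)c(F)c(F)c1F)[O:5][C:3](C)=O>>C[N:1]([C:7](c1c(F)c(F)c(F)c(F)c1F)=[O:5])[C:3](C)=O`. The step drawn here, read from left to right, is a Mumm rearrangement.

What does the reactant carry at each of these atoms? N1 bears a methyl group and is doubly bonded to C7. C7 carries a pentafluorophenyl group, whose two carbons next to the point of attachment each bear fluorine, and it has a single bond to O5. O5 is bonded to C7 and to C3. C3 is the carbon of an acetyl group: it bears a methyl group and a doubly bonded oxygen that has no label in the reaction. Across the double bond between N1 and C7, the drawn configuration places the methyl group of N1 on the same side as the pentafluorophenyl group and opposite O5. Reactant and product are neutral isomers, with no formal charge on any atom.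

Which bonds change between the labelled atoms? N1-C3 forms and O5-C3 breaks, which takes the acetyl group from oxygen to nitrogen. C7-O5 rises to a double bond, and C7-N1 drops to a single bond.

What does each reacting atom bear in the product? In `C[C:3](=O)[N:1](C)[C:7](=[O:5])c1c(F)c(F)c(F)c(F)c1F`, N1 is singly bonded to three carbons: that of its methyl group, C3 and C7. C7 is now a carbonyl carbon, with O5 as its oxygen, and O5 has lost its link to C3.

On geometries from B3LYP-D3(BJ)/def2-SVP throughout: electronic energies in the gas phase, with barriers from the reactant at its lowest located minimum. At B3LYP/def2-SVP this step's barrier is 19.8 kcal/mol, at B3LYP-D3(BJ)/def2-SVP 20.2 kcal/mol: a move by +0.4 kcal/mol. The 52 steps of its class computed alike show -0.9 kcal/mol in the median for that change, eight of ten between -1.8 kcal/mol and +0.3 kcal/mol: this step lies over the upper end of that span. For a next step of this class computed alike: add the class's median to the barrier at B3LYP/def2-SVP and allow for 1.2 kcal/mol: in eight of ten or more of these steps the sum lay that near the barrier at B3LYP-D3(BJ)/def2-SVP. This step's own sum, 18.9 kcal/mol, misses its barrier at B3LYP-D3(BJ)/def2-SVP by 1.3 kcal/mol: more than the allowance; with nothing added the two barriers lie 0.4 kcal/mol apart; this step is itself among the 52 steps counted.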